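As drawn in `C[n:8]1[n:4][n:1][c:5](-c2ccc(Cl)cc2)[n:7]1>>C[N-:8][N+:7]#[C:5]c1ccc(Cl)cc1.[N:4]#[N:1]`, a methyl group sits on N8 and a para-chlorophenyl group sits on C5, while N4, N1 and N7 carry no substituent. The tetrazole ring of the reactant `C[n:8]1[n:4][n:1][c:5](-c2ccc(Cl)cc2)[n:7]1` has five atoms, four nitrogens and one carbon, and a six-membered chlorophenyl ring hangs from its carbon by a single bond. Reading round the ring, N8 is bonded to N4 and N7, N4 to N1, N1 to C5, and C5 to N7. Each of the two substituted atoms therefore has two ring nitrogens as neighbours, and N7 stands between them. N4 and N1 form the unsubstituted pair on the opposite side of the ring. One product, `C[N-:8][N+:7]#[C:5]c1ccc(Cl)cc1`, is an open chain: the methyl group on N8, which carries a negative formal charge, then N7, which carries a positive formal charge, then C5, drawn with a triple bond to N7 and still bearing the chlorophenyl group. The other product, `[N:4]#[N:1]`, is dinitrogen, made up of N4 and N1. As drawn, from left to right, this step is a loss of dinitrogen from a 2,5-disubstituted tetrazole to a nitrile imine.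

Two bonds of the ring break, C5-N1 and N8-N4, and no new bond forms between atoms that stood apart. These two bonds flank the N4 and N1 pair, so that pair comes away as a molecule of its own, and one molecule gives two. The three remaining ring atoms, N8, N7 and C5, stay linked in a chain with the methyl group at one end and the chlorophenyl group at the other. In the products, C5-N7 is drawn as a triple bond and N4-N1 is drawn as a triple bond, and both stand as bonds of the ring in the reactant. Neither substituent changes its atom: the methyl group is on N8 and the chlorophenyl group is on C5 on both sides of the arrow. The reactant as drawn has no formal charges, and the charges of the nitrile imine stand on the neighbouring atoms N8 and N7.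

How far a bond has come means the share that it has made of its change in Wiberg bond order between the path's two ends; energies are electronic, at B3LYP-D3(BJ)/def2-SVP, in the gas phase, counted from the minimum at the reactant end of the path. 44.4 kcal/mol up to the saddle point, +25.6 kcal/mol from end to end of the path. At the saddle point C5-N1 measures 1.83 Å (bond order 0.50) and N8-N4 measures 2.15 Å (bond order 0.33). At the saddle point the two breaking bonds have come 69% of their way on the mean; its class, 74 steps computed alike, has a median of 68%, with eight of ten from 67% to 71%: this step lies inside that span. Of these steps the half with a reaction energy of +20.4 kcal/mol or under has its saddle points at a median of 68%, the other half at 69%: in this class the two halves do not part clearly; this step is of the more uphill half. Its class beside two others computed alike, in the order of their median reaction energies; each gives that median and the median of how far the bonds have come at the saddle points: a 1,3-dipolar cycloaddition of a nitrile oxide to an alkyne, 118 steps: -76.2 kcal/mol, 18%; a retro-Diels-Alder loss of an alkene from a bicyclooctadiene to an arene, 43 steps: -10.3 kcal/mol, 50%; this step's class, 74 steps: +20.4 kcal/mol, 68%.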